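In `CC(C)(C)[C:2]([O:7][CH2:9][C:6]#[CH:8])=[CH2:4]` the atom C2 carries a tert-butyl group, the ether oxygen O7 and a double bond to the methylene end C4. O7 leads on to the methylene carbon C9, and C9 is bonded to C6, the inner carbon of a triple bond whose outer end, C8, bears one hydrogen. The two ends of this chain, C4 and C8, are the atoms that meet in `CC(C)(C)[C:2](=[O:7])[CH2:4][CH:8]=[C:6]=[CH2:9]`. Reading the two drawings against each other, C4-C8 forms and O7-C9 breaks. C2-O7 rises to a double bond, which gives a ketone carbonyl on the carbon that keeps the tert-butyl group. C4-C2 drops to a single bond. C9-C6 rises to a double bond, while C6-C8 goes from triple to double, which leaves C8, C6 and C9 as an allene with a terminal methylene group. At the saddle point of this step the reacting atoms C4, C2, O7, C9, C6 and C8 form a ring of six atoms. The saddle point and the minima on both sides were optimised at B3LYP-D3(BJ)/def2-SVP; every other level is a single point on those geometries. How high does the saddle point stand above the reactant, and what energy separates reactant and product? How far do these numbers differ from one level to the next? The level is B3LYP-D3(BJ)/def2-SVP in the gas phase and the energies are given in electronic energy, unless something else is named; a barrier is counted from the reactant at its lowest located minimum. For the geometry's own level, the calculation finds a 26.6 kcal/mol barrier in electronic energy above the reactant at its lowest located minimum at B3LYP-D3(BJ)/def2-SVP in the gas phase. The step comes with a reaction energy in electronic energy between the separate, relaxed molecules of the two sides at B3LYP-D3(BJ)/def2-SVP in the gas phase that comes to -26.4 kcal/mol. Next in line is M06-2X/6-31G(d), taken as a single point on the optimised stationary points. The step now shows a 30.0 kcal/mol barrier in electronic energy above the reactant at its lowest located minimum at M06-2X/6-31G(d)//B3LYP-D3(BJ)/def2-SVP in the gas phase. It also has a reaction energy in electronic energy between the separate, relaxed molecules of the two sides at M06-2X/6-31G(d)//B3LYP-D3(BJ)/def2-SVP in the gas phase that comes to -23.7 kcal/mol. Going from B3LYP-D3(BJ)/def2-SVP to M06-2X/6-31G(d)//B3LYP-D3(BJ)/def2-SVP, in electronic energy in the gas phase, raises the barrier, counted from the reactant at its lowest located minimum, by 3.4 kcal/mol. One level remains, again as a single point. Here the step carries a 30.6 kcal/mol barrier in electronic energy above the reactant at its lowest located minimum at ωB97X-D/def2-TZVP//B3LYP-D3(BJ)/def2-SVP in the gas phase, along with a reaction energy in electronic energy between the separate, relaxed molecules of the two sides at ωB97X-D/def2-TZVP//B3LYP-D3(BJ)/def2-SVP in the gas phase that comes to -26.9 kcal/mol. Going from B3LYP-D3(BJ)/def2-SVP to ωB97X-D/def2-TZVP//B3LYP-D3(BJ)/def2-SVP, in electronic energy in the gas phase, raises the barrier, counted from the reactant at its lowest located minimum, by 4.0 kcal/mol.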